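The reaction as drawn is `O=c1o[cH:6][cH:3][cH:1][cH:9]1.Fc1c(F)c(F)c([CH:7]=[CH2:4])c(F)c1F>>O=C1O[C@H:6]2[CH:3]=[CH:1][C@@H:9]1[CH2:4][C@H:7]2c1c(F)c(F)c(F)c(F)c1F`. The step drawn here, read from left to right, is a Diels-Alder reaction of a 2-pyrone with an alkene.

Two bonds have to be made, C9-C4 and C6-C7, and no bond has to be broken outright; every other change is a change of bond order. The pyrone `O=c1[cH:9][cH:1][cH:3][cH:6]o1` is a six-membered ring of five carbons and one oxygen. The ring oxygen stands between the carbonyl carbon and C6, and the carbonyl carbon is also bonded to C9. The remaining ring atoms make up the chain C9, C1, C3, C6, each bearing one hydrogen. In the usual drawing of this ring, C9-C1 and C3-C6 are the two double bonds of the diene and C1-C3 is the single bond that links them. The ends of the diene are therefore C6, which carries the ring oxygen, and C9, which carries the carbonyl carbon. The alkene `[CH2:4]=[CH:7]c1c(F)c(F)c(F)c(F)c1F` is a styrene whose aromatic ring holds five fluorine atoms. C7 bears that ring and one hydrogen, C4 is the methylene end, and C4-C7 is the double bond. C4 attaches to C9 and C7 attaches to C6. C9-C1, C3-C6 and C4-C7 each drop to a single bond, and C1-C3 rises to a double bond. The product `O=C1O[C@H:6]2[CH:3]=[CH:1][C@@H:9]1[CH2:4][C@H:7]2c1c(F)c(F)c(F)c(F)c1F` contains a new six-membered carbocycle, C9, C4, C7, C6, C3, C1, and the lactone link now bridges C6 and C9. C6 bears the ring oxygen and C7, C9 bears the carbonyl carbon and C4, and C7 keeps its fluorinated ring.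

Barriers from the separated molecules, in electronic energy, in the gas phase, on geometries optimised at B3LYP-D3(BJ)/def2-SVP. 20.3 kcal/mol at M06-2X/def2-TZVP, 20.3 kcal/mol at ωB97M-V/def2-TZVP: this step's barrier moves by 0.0 kcal/mol between the two. That move has a median of 0.0 kcal/mol in its class (36 steps computed alike) and runs from -0.4 kcal/mol to +0.5 kcal/mol in eight of ten: this step lies inside that span. A small median move, 0.0 kcal/mol: what counts on a next step of this class computed alike is the allowance, 0.5 kcal/mol around the barrier at M06-2X/def2-TZVP with the median added: it held in eight of ten or more of these steps. For this step the sum is 20.3 kcal/mol and the barrier at ωB97M-V/def2-TZVP 20.3 kcal/mol: 0.0 kcal/mol apart, within the allowance; with nothing added the two barriers lie 0.0 kcal/mol apart; this step is one of the 36 steps counted.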